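`C[CH:3]=[N+:2]=[N-:5].CC(=O)OC[C:1]1=[CH:9]CCC1`

At the transition state, five atoms form the ring in which the bonds change: C3, N2 and N5 from the diazo partner, C1 and C9 from the alkene partner, in the step `C[CH:3]=[N+:2]=[N-:5].CC(=O)OC[C:1]1=[CH:9]CCC1>>CC(=O)OC[C@@:1]12CCC[C@@H:9]1[N:5]=[N:2][C@H:3]2C`. The step drawn here, read from left to right, is a 1,3-dipolar cycloaddition of a diazo compound to an alkene. The left side holds two separate molecules. C3 carries a methyl group and a hydrogen, and the chain of C3, N2 and N5 ends in the terminal nitrogen N5. C1 and C9 are the doubly bonded carbons of the cyclopentene ring, and C1 also carries the methylene group of the acetate ester. On the right side, C3-C1 and N5-C9 are new bonds, C1-C9 drops to a single bond and C3-N2 drops to a single bond. The atoms of the reacting ring now make up a new ring, fused to the carbocycle at C1 and C9.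

How high is the saddle point on the way to this product, and how much does that height depend on the kind of energy and on the level of theory? What follows is electronic energy at ωB97M-V/def2-TZVP on geometries from B3LYP-D3(BJ)/def2-SVP in the gas phase, with each barrier counted from the separated molecules, wherever nothing else is named. On this footing the calculation places the step at a barrier of 14.8 kcal/mol above the separated molecules, in electronic energy at ωB97M-V/def2-TZVP//B3LYP-D3(BJ)/def2-SVP in the gas phase.

Consider the kinds of energy in turn. Zero-point energy comes next, with a barrier of 16.4 kcal/mol above the separated molecules, in electronic energy with zero-point energy at ωB97M-V/def2-TZVP//B3LYP-D3(BJ)/def2-SVP in the gas phase. The barrier, counted from the separated molecules, rises by 1.6 kcal/mol when electronic energy with zero-point energy takes the place of electronic energy at B3LYP-D3(BJ)/def2-SVP in the gas phase. Enthalpy gives a barrier of 15.5 kcal/mol above the separated molecules, in enthalpy at ωB97M-V/def2-TZVP//B3LYP-D3(BJ)/def2-SVP in the gas phase. The barrier, counted from the separated molecules, moves by 0.7 kcal/mol when enthalpy takes the place of electronic energy at B3LYP-D3(BJ)/def2-SVP in the gas phase: the two values count as about the same.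

The next kind is the quantity that enters the rate expression of transition-state theory, the work of carrying the starting molecules in their standard state up to the saddle point. The harmonic treatment gives a barrier of 30.1 kcal/mol above the separated molecules, in free energy (harmonic, 1 atm) at ωB97M-V/def2-TZVP//B3LYP-D3(BJ)/def2-SVP in the gas phase. The barrier, counted from the separated molecules, rises by 15.3 kcal/mol when free energy (harmonic, 1 atm) takes the place of electronic energy at B3LYP-D3(BJ)/def2-SVP in the gas phase. The low modes can also be treated by the scheme of Grimme, which gives a barrier of 30.2 kcal/mol above the separated molecules, in free energy (low modes after Grimme, 1 atm) at ωB97M-V/def2-TZVP//B3LYP-D3(BJ)/def2-SVP in the gas phase. The standard state is the last choice here. For the harmonic treatment the calculation has a barrier of 28.2 kcal/mol above the separated molecules, in free energy (harmonic, 1 M) at ωB97M-V/def2-TZVP//B3LYP-D3(BJ)/def2-SVP in the gas phase. The Grimme treatment has a barrier of 28.4 kcal/mol above the separated molecules, in free energy (low modes after Grimme, 1 M) at ωB97M-V/def2-TZVP//B3LYP-D3(BJ)/def2-SVP in the gas phase.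

What happens to the electronic barrier when the structures stay fixed and the method alone is exchanged? Keeping the structures of the saddle point and of the minima on both sides as B3LYP-D3(BJ)/def2-SVP gave them, the barrier in electronic energy above the separated molecules in the gas phase is 11.0 kcal/mol at B3LYP-D3(BJ)/def2-SVP, 13.7 kcal/mol at M06-2X/6-311+G(d,p), 10.7 kcal/mol at PBE0-D3(BJ)/def2-SVP, 13.0 kcal/mol at PBE0-D3(BJ)/def2-TZVP and 14.8 kcal/mol at ωB97M-V/def2-TZVP. Each level can then be set against the level of the geometries. With B3LYP-D3(BJ)/def2-SVP as the reference, M06-2X/6-311+G(d,p)//B3LYP-D3(BJ)/def2-SVP gives a barrier, counted from the separated molecules, that is 2.7 kcal/mol higher, in electronic energy in the gas phase. With B3LYP-D3(BJ)/def2-SVP as the reference, PBE0-D3(BJ)/def2-SVP//B3LYP-D3(BJ)/def2-SVP moves the barrier, counted from the separated molecules, by no more than 0.3 kcal/mol, in electronic energy in the gas phase: the two values count as about the same. With B3LYP-D3(BJ)/def2-SVP as the reference, PBE0-D3(BJ)/def2-TZVP//B3LYP-D3(BJ)/def2-SVP gives a barrier, counted from the separated molecules, that is 2.0 kcal/mol higher, in electronic energy in the gas phase.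

There remains the far end of the path, the fused product. The step has a -37.0 kcal/mol reaction energy between the minima at the two ends of the path, in electronic energy at ωB97M-V/def2-TZVP//B3LYP-D3(BJ)/def2-SVP in the gas phase. The geometry's own level has a -28.8 kcal/mol reaction energy between the minima at the two ends of the path, in electronic energy at B3LYP-D3(BJ)/def2-SVP in the gas phase.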